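What changes between the labelled atoms in the step `CCC(=O)[N-:6][N+:3](C)=[CH2:7].C[C:4]#[C:9]C(F)(F)F>>CCC(=O)[N:6]1[N:3](C)[CH2:7][C:4](C)=[C:9]1C(F)(F)F`, and what does its computed barrier say for a further step of its class?

As drawn, from left to right, this step is a 1,3-dipolar cycloaddition of an azomethine imine to an alkyne.

Two bonds have to be made, C7-C4 and N6-C9. None is cut outright: C7-N3 drops to a single bond, and the triple bond C4-C9 becomes a double bond. In the azomethine imine, N3 carries the formal positive charge and has three neighbours: a methyl group, N6, and C7 through the double bond. C7 is a methylene end with two hydrogens. N6 carries the formal negative charge and is bonded to N3 and to the carbonyl carbon of a propanoyl group. The alkyne has different ends as drawn, with a methyl group on C4 and a trifluoromethyl group on C9. The new bond C7-C4 joins the methylene end to the alkyne carbon with the methyl group, and the new bond N6-C9 joins the acylated nitrogen to the alkyne carbon with the trifluoromethyl group. In the product these two links close a five-membered ring of N6, N3, C7, C4 and C9. The formal charges are gone from the product, where both nitrogens are neutral and each has three neighbours. C4 and C9 are alkene carbons there, and C7 is a ring methylene between N3 and C4.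

One level serves throughout, B3LYP-D3(BJ)/def2-SVP, and the energies are electronic; no structure was relaxed in a solvent model: each such model acts on the gas-phase geometries as they are; each barrier stands above the separated molecules.

From the gas phase to a conductor-like polarizable continuum model of toluene this step's barrier goes from 7.0 kcal/mol to 8.0 kcal/mol, and the shift is +1.0 kcal/mol.

Among the steps counted for the class, 187 in all, a median shift of +1.7 kcal/mol is found, and a span of +1.0 kcal/mol to +3.0 kcal/mol for eight of ten; this step belongs to those counted and lies at the lower edge of that span.

Turning to a further step of this class, the barrier in the gas phase plus 1.7 kcal/mol serves as the estimate of the one in the conductor-like model of toluene, plus or minus 1.3 kcal/mol, the farthest that the span runs from its median; what the margin covers is the shift's spread among the counted steps, not a model's error; more than half of the median shift is margin here (1.3 kcal/mol of 1.7 kcal/mol): the direction carries to a further step, the size much less so.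

Taking this step as the case, 7.0 kcal/mol plus 1.7 kcal/mol is 8.7 kcal/mol; in the conductor-like model of toluene the calculation finds 8.0 kcal/mol, a distance of 0.7 kcal/mol, inside the margin; with nothing added the gap would be 1.0 kcal/mol.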